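`C=[C-:8][N+:3]([C:7]#N)=[CH2:4]`

Let me start with the bonds. C8-C7 forms. N3-C7 breaks. That is the whole skeleton of the change, so I fix it in my mind and go to the structures.

The reactant is `C=[C-:8][N+:3]([C:7]#N)=[CH2:4]`. N3 carries a formal positive charge and has three neighbours: the cyano carbon C7, the methylene carbon C4 and the carbon C8. C8 carries the formal negative charge and sits directly next to N3. The product is `C=[C:8]([C:7]#N)[N:3]=[CH2:4]`. There the cyano group stands on C8, and both formal charges are gone. So the cyano group moves from N3 to the neighbouring atom C8. C7 keeps its own nitrogen throughout. I commit to that reading: a shift of one group between two adjacent atoms.

Now the open questions. Where on the path does the transition state lie? Do the two bonds change together or one after the other? How high is the climb? Where does the energy stand at the product end?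

I need conventions to read any number. For the energies, the level is B3LYP-D3(BJ)/def2-SVP in the gas phase and the energies are given in electronic energy, unless something else is named; a barrier is counted from the minimum at the reactant end of the path. For the bonds, the bond orders are of Wiberg's kind, in the IAO basis.

I walk the path from the reactant end. On the climb I watch two things in the molecule: the gap between C8 and C7, and the grip of N3 on C7. In the calculation, 24% into the stretch of the path in which the bonds change, the electronic energy at B3LYP-D3(BJ)/def2-SVP in the gas phase stands at 19.8 kcal/mol above the minimum at the reactant end of the path; C8-C7 is 1.81 Å long (bond order 0.37), N3-C7 is 1.41 Å long (0.94).

That gives me both bonds side by side at one place. The next thing to settle is the top of the path. How far along does it come? The computed path says that the transition state comes at 31% of the stretch of the path in which the bonds change.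

Now the height itself. The saddle point stands for a 20.7 kcal/mol barrier in electronic energy above the minimum at the reactant end of the path at B3LYP-D3(BJ)/def2-SVP in the gas phase. A second level on the same geometry gives a 22.6 kcal/mol barrier in electronic energy above the minimum at the reactant end of the path at ωB97M-V/def2-TZVP//B3LYP-D3(BJ)/def2-SVP in the gas phase.

Then the sequence. I have two bonds and one migrating carbon, and I want the order between them stated outright. As for that, along the path C8-C7 changes before N3-C7.

Is there any pause in between? On this point, along the path the bonds change in one stage.

What remains is the product end. There I look at the same two distances again, with the cyano carbon now on its new partner, and at the energy relative to where I began. At the end of the walk, 100% into the stretch of the path in which the bonds change, the electronic energy at B3LYP-D3(BJ)/def2-SVP in the gas phase stands at 33.8 kcal/mol below the minimum at the reactant end of the path; C8-C7 is 1.47 Å long (bond order 1.03), N3-C7 is 1.98 Å long (0.08).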